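In `[H]/N=[C:3](/[NH2:1])[CH2:4][C:8]#N>>N=[C:3]=[CH2:4].N#[C:8][NH2:1]`, N1-C8 has to be made, and C4-C8 and C3-N1 have to be broken. The class of this step gathers steps that start from one molecule, drawn from two public data sets and recomputed alike, in each of which, as here, a carbon-nitrogen bond forms, a carbon-carbon bond breaks, a carbon-nitrogen bond breaks and a carbon-carbon single bond becomes a double bond. The class takes in which changing bonds share an atom and leaves out all else in a structure; in size the members go up to 10 non-hydrogen atoms. The reactant, cyanoacetamidine, is an open chain of six non-hydrogen atoms: three carbons and three nitrogens. C3 is the amidine carbon, and it carries the amino nitrogen N1 with its two hydrogens and a doubly bonded imine nitrogen with its one hydrogen. C4 is a methylene carbon between C3 and C8. C8 is the carbon of the cyano group, triple-bonded to its nitrogen. As drawn, C3-N1, C4-C8 and C4-C3 are all single bonds. In the reactant, N1 and C8 stand three bonds apart, by way of C3 and C4. At the saddle point, N1, C3, C4 and C8 form a ring of four atoms. Two molecules result. One is ketenimine, in which C4-C3 rises to a double bond: C3 now bears two double bonds, one to C4 and one to the imine nitrogen, and C4 is a methylene end. The other is cyanamide, in which the new bond N1-C8 puts the amino group on the cyano carbon. On geometries from B3LYP-D3(BJ)/def2-SVP throughout: electronic energies in the gas phase, with barriers from the minimum at the reactant end of the path. 92.8 kcal/mol at M06-2X/def2-TZVP, 93.1 kcal/mol at ωB97M-V/def2-TZVP: this step's barrier moves by +0.3 kcal/mol between the two. For that change the class's median is +0.1 kcal/mol over 419 steps computed alike; eight of ten lie between -1.2 kcal/mol and +1.2 kcal/mol; this step lies inside that span. A small median move, +0.1 kcal/mol: the allowance is what to mind; for a next step computed alike expect the barrier at ωB97M-V/def2-TZVP within 1.3 kcal/mol of its barrier at M06-2X/def2-TZVP plus the class's median: eight of ten or more of the counted steps lay inside. This step's own barriers, 92.8 kcal/mol at M06-2X/def2-TZVP and 93.1 kcal/mol at ωB97M-V/def2-TZVP, differ by 0.3 kcal/mol; once the median is added the distance is 0.2 kcal/mol (the sum: 92.9 kcal/mol): within the allowance. The 419 steps counted include this step.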